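Stand with me at the reactant end of the path, where every bond is still as you see it on the left of this reaction: `[CH:8]#[N+:6][NH-:1].N#CC/[N:2]=[CH:7]/c1ccccc1>>N#CC[N:2]1[CH:8]=[N:6][NH:1][C@H:7]1c1ccccc1`. Read the partner `[CH:8]#[N+:6][NH-:1]` from left to right. C8 carries one hydrogen and a triple bond to N6, N6 wears the plus sign of the drawing, and N1, with its own hydrogen, wears the minus sign. Now take the partner `N#CC/[N:2]=[CH:7]/c1ccccc1`. Here C7 carries a hydrogen and the phenyl ring and is double-bonded to N2, and N2 holds the cyanomethyl group, whose cyano group is drawn alike on both sides of the reaction.

As drawn, from left to right, this step is a 1,3-dipolar cycloaddition of a nitrile imine to an imine.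

What do you have to make? Look at the right-hand side, `N#CC[N:2]1[CH:8]=[N:6][NH:1][C@H:7]1c1ccccc1`. There you find a ring of five atoms: N2, C8, N6, N1 and C7. The plus and minus signs are gone from the drawing. Which atoms must meet? C8 has to bond to N2 and N1 has to bond to C7, so two bonds form, C8-N2 and N1-C7. C8-N6 is drawn as a double bond on the right, and N2-C7 drops to a single bond. The phenyl ring stays on C7, and the cyanomethyl group stays on N2.

You need two conventions for what comes now. Barriers are counted from the complex of the two partners; unless something else is named they are given in electronic energy, in the gas phase, at B3LYP-D3(BJ)/def2-SVP. By bond order is meant the Wiberg bond order in the IAO basis, by charge the IAO charge.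

Put your finger on the pair C8 and N2 and on the pair N1 and C7, the atoms that have to meet. 2% into the stretch of the path in which the bonds change, the electronic energy at B3LYP-D3(BJ)/def2-SVP in the gas phase stands at 7.5 kcal/mol above the complex of the two partners; C8-N2 is 2.51 Å long (bond order 0.07), N1-C7 is 2.68 Å long (0.05).

Where does the transition state lie? The transition state comes at 27% of the stretch of the path in which the bonds change. How high is the barrier? The calculation finds a 12.2 kcal/mol barrier in electronic energy above the complex of the two partners at B3LYP-D3(BJ)/def2-SVP in the gas phase. Beside it stands a 13.7 kcal/mol barrier in electronic energy above the complex of the two partners at ωB97M-V/def2-TZVP//B3LYP-D3(BJ)/def2-SVP in the gas phase. And how far along is the transition state by bond order? The two forming bonds have made 24% of their change in bond order at the transition state, on average: by that measure (under 40% early, over 60% late) it is early; where it lies on the way, in per cent of the stretch, is another measure.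

Do C8-N2 and N1-C7 change together or one after the other? Along the path N1-C7 lags behind C8-N2. In the calculation, C8-N2 reaches half of its change at 36% of the stretch of the path in which the bonds change, while N1-C7 reaches half of its change at 63% of that stretch. The path has a single stage.

Now look again at C8-N2 and N1-C7. 100% into the stretch of the path in which the bonds change, the electronic energy at B3LYP-D3(BJ)/def2-SVP in the gas phase stands at 34.9 kcal/mol below the complex of the two partners; C8-N2 is 1.43 Å long (bond order 1.02), N1-C7 is 1.49 Å long (0.95).

The point at 100% of that stretch is not the path's end: its energy stands 10.6 kcal/mol above the minimum at the product end of the path. Over the step as a whole you have a reaction energy of -45.5 kcal/mol in electronic energy between the minima at the two ends of the path at B3LYP-D3(BJ)/def2-SVP in the gas phase.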